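The question is how high the barrier of `O[CH3:1].CC(C)(O)[CH:4]=O>>CC(C)(O)[C:4](=O)[CH2:1]O.[H][H]` lies and what its transition state looks like. The forecaster could see the structures and the list of bonds that change; it could see no number from the calculation. Partner A is `CC(C)(O)[CH:4]=O`, which bears C4 and H4, and partner B is `[CH3:1]O`, which bears C1 and H1. In the drawing, C4 also bears the carbonyl oxygen and a tertiary carbon with a hydroxyl group and two methyl groups, while C1 bears a hydroxyl group. C4-H4 and C1-H1 break, while C4-C1 and H4-H1 form, and the reacting atoms make a ring of four atoms at the transition state.

The forecaster reasoned that this exchange would pass through a four-centre arrangement of two carbons and two hydrogens. It judged such an arrangement orbital-topologically unfavourable, and it expected the barrier to lie in the range typical for forbidden four-centre extrusions of dihydrogen. The forecaster reasoned that the groups on either partner would lower that barrier only modestly. It thought that the intrinsic cost of squeezing two carbon-hydrogen bonds into the four-membered arrangement would dominate. The forecaster reasoned that roughly balanced thermodynamics and a symmetric geometry would place the transition state centrally. It expected C4-H4 to be stretched and C4-C1 to be still long at that point. The forecaster guessed a value for each of these two lengths and for the barrier.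

The new carbon-carbon bond is the place to begin, and the calculation shows C4-C1 measuring 1.86 Å at the transition state and C4-C1 measuring 1.53 Å at the product end of the path. The blind forecast of 2.15 Å for C4-C1 at the transition state was 0.29 Å too long. The breaking bond at the same carbon shows C4-H4 measuring 1.12 Å at the reactant end of the path and C4-H4 measuring 1.33 Å at the transition state. The forecast of 1.45 Å for C4-H4 was 0.12 Å too long. The breaking bond at the other carbon shows C1-H1 measuring 1.10 Å at the reactant end of the path and C1-H1 measuring 1.53 Å at the transition state. The bond between the two hydrogens shows H4-H1 measuring 1.04 Å and H4-H1 measuring 0.76 Å at the product end of the path.

The next question is how far each bond has come, and here by bond order is meant the Wiberg bond order in the IAO basis, by charge the IAO charge, at B3LYP-D3(BJ)/def2-SVP. C4-C1 stands at 55% of its change in bond order at the transition state, and C4-H4 stands at 46% of its change in bond order. C1-H1 stands at 81% of its change in bond order, and H4-H1 stands at 25% of its change in bond order. The four forming and breaking bonds have made 52% of their change in bond order on average. On the place of the saddle point along the path, the blind forecast that the transition state would be central holds: the transition state is central. The computed structure also carries a synchronicity of 0.79 at the transition state, and the path runs in one stage. Charge moves between the molecules: partner B has given up 0.30 e of charge at the transition state, and partner A has taken up 0.30 e of charge at the transition state. On the frontier orbitals, the gap from the HOMO of partner B to the LUMO of partner A at B3LYP-D3(BJ)/def2-SVP, 6.3 eV, is smaller than the gap from the HOMO of partner A to the LUMO of partner B at B3LYP-D3(BJ)/def2-SVP, 8.3 eV.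

Turning to energy, the level is ωB97M-V/def2-TZVP//B3LYP-D3(BJ)/def2-SVP in the gas phase and the energies are given in electronic energy, unless something else is named; a barrier is counted from the separated molecules. For the overall step the calculation has a reaction energy in electronic energy between the separate, relaxed molecules of the two sides at ωB97M-V/def2-TZVP//B3LYP-D3(BJ)/def2-SVP in the gas phase that comes to 3.2 kcal/mol. Bending the molecules into shape has its price: the electronic distortion energy of partner B at B3LYP-D3(BJ)/def2-SVP in the gas phase, 43.0 kcal/mol, is larger than that of partner A, 38.6 kcal/mol. Against that stands an electronic interaction energy of -5.1 kcal/mol between the two distorted partners at the transition state at B3LYP-D3(BJ)/def2-SVP in the gas phase. The climb comes out as a barrier of 76.6 kcal/mol in electronic energy above the separated molecules at B3LYP-D3(BJ)/def2-SVP in the gas phase. The second figure is a barrier of 80.9 kcal/mol in electronic energy above the separated molecules at ωB97M-V/def2-TZVP//B3LYP-D3(BJ)/def2-SVP in the gas phase. The blind forecast of 82.0 kcal/mol for the barrier in electronic energy above the separated molecules at ωB97M-V/def2-TZVP//B3LYP-D3(BJ)/def2-SVP in the gas phase was 1.1 kcal/mol too high, which counts as a hit.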